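In `Br/[CH:8]=[CH:9]/[CH:2]=[CH2:1]` a bromine atom sits on C8, at one end of a chain of four carbons, and the other end, C1, is a methylene end. In `C[C:7](C)=[CH:3]C=O` two methyl groups sit on C7, and a formyl group sits on C3, the neighbouring carbon of the double bond. The step joins the two molecules as `Br/[CH:8]=[CH:9]/[CH:2]=[CH2:1].C[C:7](C)=[CH:3]C=O>>C[C:7]1(C)[CH2:1][CH:2]=[CH:9][C@H:8](Br)[C@H:3]1C=O`. The step drawn here, read from left to right, is a Diels-Alder reaction.

Two bonds form, C1-C7 and C8-C3, and a six-membered ring closes. The carbon bearing the two methyl groups binds the methylene end, and the carbon bearing the formyl group binds the carbon bearing the bromine. C2-C9 rises to a double bond. C1-C2 drops to a single bond, C9-C8 drops to a single bond and C7-C3 drops to a single bond. In the product as drawn, the bromine and the formyl group stand on neighbouring ring carbons, C8 and C3.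

The saddle point of this path is exo, with the formyl group as the reference group, and s-cis. It was located at B3LYP-D3(BJ)/def2-SVP, along with the minima on both sides, and every other level discussed is a single point on those geometries. How high is the barrier of this step at the level of the geometry? What reaction energy belongs to it? How far do both numbers differ at the other levels?

Here the level is B3LYP-D3(BJ)/def2-SVP in the gas phase, energies are told in electronic energy and a barrier is measured from the separated molecules, save where something else is named. For the barrier, the calculation gives a 14.9 kcal/mol barrier at B3LYP-D3(BJ)/def2-SVP in the gas phase, in electronic energy, above the separated molecules. For the whole step it gives a reaction energy of -40.0 kcal/mol at B3LYP-D3(BJ)/def2-SVP in the gas phase, in electronic energy, between the separate, relaxed molecules of the two sides.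

Of the single points, the first to consider yields a 26.9 kcal/mol barrier at B3LYP/6-31G(d)//B3LYP-D3(BJ)/def2-SVP in the gas phase, in electronic energy, above the separated molecules. Its counterpart for the whole step is a reaction energy of -28.7 kcal/mol at B3LYP/6-31G(d)//B3LYP-D3(BJ)/def2-SVP in the gas phase, in electronic energy, between the separate, relaxed molecules of the two sides. From B3LYP-D3(BJ)/def2-SVP to B3LYP/6-31G(d)//B3LYP-D3(BJ)/def2-SVP the barrier, counted from the separated molecules, rises by 12.0 kcal/mol; both barriers are in electronic energy in the gas phase.

Next in the sequence comes a 15.6 kcal/mol barrier at PBE0-D3(BJ)/def2-TZVP//B3LYP-D3(BJ)/def2-SVP in the gas phase, in electronic energy, above the separated molecules. For the whole step the calculation returns a reaction energy of -43.9 kcal/mol at PBE0-D3(BJ)/def2-TZVP//B3LYP-D3(BJ)/def2-SVP in the gas phase, in electronic energy, between the separate, relaxed molecules of the two sides. From B3LYP-D3(BJ)/def2-SVP to PBE0-D3(BJ)/def2-TZVP//B3LYP-D3(BJ)/def2-SVP the barrier, counted from the separated molecules, moves by 0.7 kcal/mol: the two values count as about the same; both barriers are in electronic energy in the gas phase.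

A further single point supplies a 19.7 kcal/mol barrier at M06-2X/def2-TZVP//B3LYP-D3(BJ)/def2-SVP in the gas phase, in electronic energy, above the separated molecules. Beside it stands a reaction energy of -41.7 kcal/mol at M06-2X/def2-TZVP//B3LYP-D3(BJ)/def2-SVP in the gas phase, in electronic energy, between the separate, relaxed molecules of the two sides. From B3LYP-D3(BJ)/def2-SVP to M06-2X/def2-TZVP//B3LYP-D3(BJ)/def2-SVP the barrier, counted from the separated molecules, rises by 4.8 kcal/mol; both barriers are in electronic energy in the gas phase.

Two levels remain, ωB97X-D/def2-SVP and ωB97X-D/def2-TZVP, one basis set after the other. The first of them yields a 19.1 kcal/mol barrier at ωB97X-D/def2-SVP//B3LYP-D3(BJ)/def2-SVP in the gas phase, in electronic energy, above the separated molecules. For the whole step there is a reaction energy of -47.4 kcal/mol at ωB97X-D/def2-SVP//B3LYP-D3(BJ)/def2-SVP in the gas phase, in electronic energy, between the separate, relaxed molecules of the two sides. From B3LYP-D3(BJ)/def2-SVP to ωB97X-D/def2-SVP//B3LYP-D3(BJ)/def2-SVP the barrier, counted from the separated molecules, rises by 4.2 kcal/mol; both barriers are in electronic energy in the gas phase. The second yields a 22.2 kcal/mol barrier at ωB97X-D/def2-TZVP//B3LYP-D3(BJ)/def2-SVP in the gas phase, in electronic energy, above the separated molecules. The whole step then stands at a reaction energy of -41.3 kcal/mol at ωB97X-D/def2-TZVP//B3LYP-D3(BJ)/def2-SVP in the gas phase, in electronic energy, between the separate, relaxed molecules of the two sides. From B3LYP-D3(BJ)/def2-SVP to ωB97X-D/def2-TZVP//B3LYP-D3(BJ)/def2-SVP the barrier, counted from the separated molecules, rises by 7.3 kcal/mol; both barriers are in electronic energy in the gas phase.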